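`Br[C:1]([CH:2]=[CH2:4])=[CH2:8].CC(C)CC[CH:9]=[O:5]`

Look first at what sits on the reacting atoms. In the diene, a bromine sits on the internal carbon C1, C2 beside it carries one hydrogen, and the two ends, C4 and C8, are methylene groups. In the aldehyde, the carbonyl carbon C9 carries one hydrogen and a branched alkyl chain. Here is the step as drawn: `Br[C:1]([CH:2]=[CH2:4])=[CH2:8].CC(C)CC[CH:9]=[O:5]>>CC(C)CC[C@H:9]1[CH2:4][CH:2]=[C:1](Br)[CH2:8][O:5]1`.

As drawn, from left to right, this step is a hetero-Diels-Alder reaction of a diene with a heterodienophile.

What has to change? Two bonds form, C4-C9 and C8-O5, and a ring of six atoms closes. C2-C1 rises to a double bond, while C4-C2, C1-C8 and C9-O5 each drop to a single bond. The transition state is endo, and the reacting atoms form a ring of six atoms there.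

How high should the barrier be? The forecaster reasoned that no acid or strongly withdrawing group would activate the aldehyde. The bromine on C1 was expected to draw electron density from the diene inductively, and the forecaster judged the electronic match poor. The forecaster concluded that the barrier would sit well above that of an all-carbon case. What about the energy of the whole step? The forecaster reasoned that two pi bonds would be traded for two sigma bonds. It expected the strong carbonyl pi bond to hold the gain below that of an all-carbon case. It still expected a clearly downhill step.

Now you need numbers, so fix the ground they stand on. The setting, unless another is named: electronic energy, ωB97M-V/def2-TZVP//B3LYP-D3(BJ)/def2-SVP, the gas phase, with a barrier measured from the separated molecules. The calculation finds a 27.0 kcal/mol barrier at ωB97M-V/def2-TZVP//B3LYP-D3(BJ)/def2-SVP in the gas phase, in electronic energy, above the separated molecules. The blind forecast of 28.0 kcal/mol for the barrier in electronic energy above the separated molecules at ωB97M-V/def2-TZVP//B3LYP-D3(BJ)/def2-SVP in the gas phase was 1.0 kcal/mol too high, which counts as a hit.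

You can quote that same saddle point in other kinds of energy. Take zero-point energy first, and you have a 29.4 kcal/mol barrier at ωB97M-V/def2-TZVP//B3LYP-D3(BJ)/def2-SVP in the gas phase, in electronic energy with zero-point energy, above the separated molecules. Enthalpy comes next, with a 28.4 kcal/mol barrier at ωB97M-V/def2-TZVP//B3LYP-D3(BJ)/def2-SVP in the gas phase, in enthalpy, above the separated molecules. And free energy? There the step carries a 43.2 kcal/mol barrier at ωB97M-V/def2-TZVP//B3LYP-D3(BJ)/def2-SVP in the gas phase, in free energy (harmonic, 1 atm), above the separated molecules.

The treatment of low modes after Grimme gives each vibration an entropy between that of a harmonic oscillator and that of a free rotor, the softer the vibration the closer to the rotor, while zero-point energy and enthalpy stay harmonic. With that treatment you get a 44.0 kcal/mol barrier at ωB97M-V/def2-TZVP//B3LYP-D3(BJ)/def2-SVP in the gas phase, in free energy (low modes after Grimme, 1 atm), above the separated molecules. Now change the standard state. The harmonic treatment then gives a 41.3 kcal/mol barrier at ωB97M-V/def2-TZVP//B3LYP-D3(BJ)/def2-SVP in the gas phase, in free energy (harmonic, 1 M), above the separated molecules. The low-mode treatment gives a 42.1 kcal/mol barrier at ωB97M-V/def2-TZVP//B3LYP-D3(BJ)/def2-SVP in the gas phase, in free energy (low modes after Grimme, 1 M), above the separated molecules.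

From where do you count? The calculation also has a 29.9 kcal/mol barrier at ωB97M-V/def2-TZVP//B3LYP-D3(BJ)/def2-SVP in the gas phase, in electronic energy, above the complex of the two partners. The same zero also gives a 35.0 kcal/mol barrier at ωB97M-V/def2-TZVP//B3LYP-D3(BJ)/def2-SVP in the gas phase, in free energy (harmonic, 1 M), above the complex of the two partners.

Where does the step lead? The two sides show a reaction energy of -28.3 kcal/mol at ωB97M-V/def2-TZVP//B3LYP-D3(BJ)/def2-SVP in the gas phase, in electronic energy, between the separate, relaxed molecules of the two sides. The blind forecast of -21.0 kcal/mol for the reaction energy in electronic energy between the separate, relaxed molecules of the two sides at ωB97M-V/def2-TZVP//B3LYP-D3(BJ)/def2-SVP in the gas phase was 7.3 kcal/mol too high. The path shows a reaction energy of -22.6 kcal/mol at ωB97M-V/def2-TZVP//B3LYP-D3(BJ)/def2-SVP in the gas phase, in electronic energy, between the minima at the two ends of the path. It also shows a reaction energy of -21.6 kcal/mol at B3LYP-D3(BJ)/def2-SVP in the gas phase, in electronic energy, between the minima at the two ends of the path.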